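How high is the barrier of this step, and which of its numbers should I quote?

Let us read the drawing first: `CS(=O)(=O)/[CH:6]=[CH:2]/[CH:5]=[CH2:1].CC(=O)OC[CH:4]=[O:3]>>CC(=O)OC[C@H:4]1[CH2:1][CH:5]=[CH:2][C@@H:6](S(C)(=O)=O)[O:3]1`. The methylsulfonyl group stands on C6, one end of the diene, and the other end, C1, is a bare methylene end. The aldehyde carbon C4 carries the acetoxymethyl group, and O3 is its carbonyl oxygen. Two bonds form: C1-C4 and C6-O3. They close a six-membered ring. C5-C2 rises to a double bond, and C1-C5, C2-C6 and C4-O3 drop to single bonds.

The step drawn here, read from left to right, is a hetero-Diels-Alder reaction of a diene with a heterodienophile.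

The path is the endo one. From the structures one would expect the aldehyde to be a poor partner, because its carbon-oxygen pi bond should be strong. The forecaster reasoned that the sulfonyl group would withdraw electron density from the diene. It reasoned that the acetoxy group would withdraw weakly from the aldehyde. The forecaster concluded that the partners would be electronically mismatched, so that neither would drive the interaction. It judged that these points would govern the barrier. For the reaction energy, the forecaster reasoned that two pi bonds would be traded for two new single bonds. It expected less energy release than in all-carbon cases because the carbon-oxygen pi bond consumed should be strong.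

Now we need one agreed starting point. The setting, unless another is named: electronic energy, ωB97M-V/def2-TZVP//B3LYP-D3(BJ)/def2-SVP, the gas phase, with a barrier measured from the separated molecules.

The calculation gives a 22.5 kcal/mol barrier above the separated molecules, in electronic energy at ωB97M-V/def2-TZVP//B3LYP-D3(BJ)/def2-SVP in the gas phase. The blind forecast of 29.0 kcal/mol for the barrier in electronic energy above the separated molecules at ωB97M-V/def2-TZVP//B3LYP-D3(BJ)/def2-SVP in the gas phase came out 6.5 kcal/mol too high.

Next, walk through the kinds of energy. The first stop is a 25.3 kcal/mol barrier above the separated molecules, in electronic energy with zero-point energy at ωB97M-V/def2-TZVP//B3LYP-D3(BJ)/def2-SVP in the gas phase. Then comes a 24.0 kcal/mol barrier above the separated molecules, in enthalpy at ωB97M-V/def2-TZVP//B3LYP-D3(BJ)/def2-SVP in the gas phase.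

The free energy of activation is the difference in free energy between the saddle point and the separated molecules.

Its first form is a 40.6 kcal/mol barrier above the separated molecules, in free energy (harmonic, 1 atm) at ωB97M-V/def2-TZVP//B3LYP-D3(BJ)/def2-SVP in the gas phase. A separate treatment of the low modes brings a 40.8 kcal/mol barrier above the separated molecules, in free energy (low modes after Grimme, 1 atm) at ωB97M-V/def2-TZVP//B3LYP-D3(BJ)/def2-SVP in the gas phase. The other standard state brings a 38.7 kcal/mol barrier above the separated molecules, in free energy (harmonic, 1 M) at ωB97M-V/def2-TZVP//B3LYP-D3(BJ)/def2-SVP in the gas phase. With both choices made, the figure is a 38.9 kcal/mol barrier above the separated molecules, in free energy (low modes after Grimme, 1 M) at ωB97M-V/def2-TZVP//B3LYP-D3(BJ)/def2-SVP in the gas phase.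

Now hold the structures still and vary the method.

Keeping the structures of the saddle point and of the minima on both sides as B3LYP-D3(BJ)/def2-SVP gave them, the barrier in electronic energy above the separated molecules in the gas phase is 12.2 kcal/mol at B3LYP-D3(BJ)/def2-SVP, 25.6 kcal/mol at B3LYP/6-31G(d), 18.1 kcal/mol at PBE0-D3(BJ)/def2-TZVP, 24.2 kcal/mol at ωB97X-D/def2-TZVP and 22.5 kcal/mol at ωB97M-V/def2-TZVP. Going from B3LYP-D3(BJ)/def2-SVP to B3LYP/6-31G(d)//B3LYP-D3(BJ)/def2-SVP, in electronic energy in the gas phase, raises the barrier, counted from the separated molecules, by 13.4 kcal/mol. Going from B3LYP-D3(BJ)/def2-SVP to PBE0-D3(BJ)/def2-TZVP//B3LYP-D3(BJ)/def2-SVP, in electronic energy in the gas phase, raises the barrier, counted from the separated molecules, by 5.9 kcal/mol. Going from B3LYP-D3(BJ)/def2-SVP to ωB97X-D/def2-TZVP//B3LYP-D3(BJ)/def2-SVP, in electronic energy in the gas phase, raises the barrier, counted from the separated molecules, by 12.0 kcal/mol.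

The surrounding medium comes last.

The barrier, counted from the separated molecules, rises by 2.6 kcal/mol on the way from the gas phase into a conductor-like polarizable continuum model of toluene, at B3LYP-D3(BJ)/def2-SVP, in electronic energy. The barrier, counted from the separated molecules, rises by 2.7 kcal/mol on the way from the gas phase into the SMD (solvation model based on density) continuum model of toluene, at B3LYP-D3(BJ)/def2-SVP, in electronic energy. The barrier, counted from the separated molecules, rises by 4.6 kcal/mol on the way from the gas phase into a conductor-like polarizable continuum model of acetonitrile, at B3LYP-D3(BJ)/def2-SVP, in electronic energy. The barrier, counted from the separated molecules, rises by 4.2 kcal/mol on the way from the gas phase into the SMD (solvation model based on density) continuum model of acetonitrile, at B3LYP-D3(BJ)/def2-SVP, in electronic energy.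

That leaves the destination of the step.

The step ends in a -21.1 kcal/mol reaction energy between the minima at the two ends of the path, in electronic energy at ωB97M-V/def2-TZVP//B3LYP-D3(BJ)/def2-SVP in the gas phase. It also carries a -22.6 kcal/mol reaction energy between the minima at the two ends of the path, in electronic energy at B3LYP-D3(BJ)/def2-SVP in the gas phase. The calculation adds a -30.5 kcal/mol reaction energy between the separate, relaxed molecules of the two sides, in electronic energy at ωB97M-V/def2-TZVP//B3LYP-D3(BJ)/def2-SVP in the gas phase. The blind forecast of -17.0 kcal/mol for the reaction energy in electronic energy between the separate, relaxed molecules of the two sides at ωB97M-V/def2-TZVP//B3LYP-D3(BJ)/def2-SVP in the gas phase came out 13.5 kcal/mol too high.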